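Start from the step as drawn: `Fc1cccc(/[N:2]=[CH:3]/[CH:1]=[N+:8]=[N-:9])c1>>Fc1cccc(-[n:2]2[n:9][n:8][cH:1][cH:3]2)c1`. The forecaster thought of an open chain closing onto itself. What can you read off the drawing? The aryl ring with its meta fluorine stands on N2, N2 is double-bonded to C3, and C3 is joined to C1. C1 carries the diazo group, with the formal positive charge on N8 and the formal negative charge on N9. Now follow the atoms round on the right-hand side: N2, N9, N8, C1, C3 and back to N2. The product holds a five-membered ring. Which bond is new? N2-N9 forms, and no bond breaks.

The step drawn here, read from left to right, is a ring closure of an alpha-diazoimine to a 1,2,3-triazole.

How would somebody with only these structures reach a barrier? The forecaster reasoned that the lone pair of N2 would attack N9. It judged N9 electrophilic, since the terminal nitrogen pair could accept electrons. N2 should be a decent nucleophile, somewhat damped by the aryl ring and the meta fluorine. The forecaster thought that these groups would help the closure. And what must the chain do to bring its two ends together? The forecaster assumed that a rotation about C3-C1 would be needed. That rotation should cost energy above the extended lowest minimum. It concluded that the barrier would hold the cost of the closure plus the cost of that rotation.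

What about the position of the transition state? The forecaster reasoned that a high-energy diazo compound going to a triazole would have a very large driving force. It inferred that the transition state would be reached before much nitrogen-nitrogen bonding had developed. It judged that transition state early, with a long forming distance.

So keep three items in mind: a barrier, a distance and a position on the path. Now you leave the structures and turn to the calculation. One convention comes ahead of every energy: unless something else is named, an energy here is an electronic energy at ωB97M-V/def2-TZVP on geometries from B3LYP-D3(BJ)/def2-SVP in the gas phase, and a barrier is counted from the reactant at its lowest located minimum. The saddle point carries a single imaginary frequency of 163i cm-1, and along the path the bonds change in one stage.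

How high is the climb? On the geometries optimised at B3LYP-D3(BJ)/def2-SVP, the saddle point's and those of the minima on both sides, the barrier in electronic energy above the reactant at its lowest located minimum in the gas phase comes to 7.5 kcal/mol at B3LYP-D3(BJ)/def2-SVP, 7.2 kcal/mol at B3LYP-D3(BJ)/6-31G(d), 11.4 kcal/mol at M06-2X/6-311+G(d,p), 8.8 kcal/mol at PBE0-D3(BJ)/def2-TZVP and 9.7 kcal/mol at ωB97M-V/def2-TZVP. The blind forecast of 17.0 kcal/mol for the barrier in electronic energy above the reactant at its lowest located minimum at ωB97M-V/def2-TZVP//B3LYP-D3(BJ)/def2-SVP in the gas phase lies 7.3 kcal/mol over the calculated value.

Does a continuum around the molecule move that climb? Going from the gas phase to the SMD (solvation model based on density) continuum model of acetonitrile at B3LYP-D3(BJ)/def2-SVP, in electronic energy, moves the barrier, counted from the reactant at its lowest located minimum, by 0.2 kcal/mol, which counts as about the same. Going from the gas phase to the SMD (solvation model based on density) continuum model of toluene at B3LYP-D3(BJ)/def2-SVP, in electronic energy, moves the barrier, counted from the reactant at its lowest located minimum, by 0.3 kcal/mol, which counts as about the same.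

And what waits at the end of the path? You arrive at a reaction energy in electronic energy between the separate, relaxed molecules of the two sides at ωB97M-V/def2-TZVP//B3LYP-D3(BJ)/def2-SVP in the gas phase that comes to -22.2 kcal/mol.

Now look at the new bond itself. The closed ring has N2-N9 at 1.36 Å at the product end of the path. Back at the saddle point, the optimised structure has N2-N9 at 2.27 Å at the transition state. The forecast of 2.10 Å for N2-N9 is 0.17 Å shorter than the calculated value.

For what comes next, you need one more convention: the bond orders are of Wiberg's kind, in the IAO basis and the charges are IAO charges, at B3LYP-D3(BJ)/def2-SVP. Take the two atoms that meet. On one end you find N2 with a charge of -0.30 e at the reactant end of the path, and then N2 with a charge of -0.26 e at the transition state. On the other end you find N9 with a charge of -0.06 e at the reactant end of the path, and then N9 with a charge of -0.03 e at the transition state.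

How far have the bonds come? The saddle point shows a bond order of 0.31 for N2-N9, and N2-N9 has covered 21% of the way to its product bond order. Along the rest of the chain you see a bond order of 1.25 for C3-C1, a bond order of 1.64 for N2-C3 and a bond order of 2.23 for N8-N9.

Where on the path does that place the saddle point? The blind forecast that the transition state would be early holds: this is an early transition state.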